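Look at the drawing and leave the energies aside for now: `O=S(=O)(c1ccccc1)[CH:2]=[N+:3]=[N-:7].FC(F)[C:4]#[CH:6]>>O=S(=O)(c1ccccc1)[C@@H:2]1[N:3]=[N:7][CH:6]=[C:4]1C(F)F`. What sits on the reacting atoms? C2, the diazo carbon, carries a hydrogen and a phenylsulfonyl group. C4 of the alkyne carries the difluoromethyl group, and C6 carries a hydrogen. Now compare `[CH2:2]=[N+:3]=[N-:7].FC(F)[C:4]#[CH:6]>>FC(F)[C:4]1=[CH:6][N:7]=[N:3][CH2:2]1`. Here C2 carries a second hydrogen where the phenylsulfonyl group stood, and everything else is unchanged. Two bonds form, C2-C4 and N7-C6, so a ring of five atoms closes. The change therefore sits right on an atom that gains a bond.

What would you expect from these structures alone? The forecaster reasoned that a phenylsulfonyl group would drain electron density from C2, the atom that would have to donate to C4. It reasoned that the group would also stabilise the diazo reactant by conjugation, and that this stabilisation would be largely lost as C2 became tetrahedral. It expected the two largest groups to meet at the forming bond as well. The forecaster concluded that the hydrogen member would have the lower barrier and guessed a figure for the gap.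

What follows is electronic energy at ωB97M-V/def2-TZVP on geometries from B3LYP-D3(BJ)/def2-SVP in the gas phase, with each barrier counted from the separated molecules, wherever nothing else is named. On the order of the two members: the blind forecast that the hydrogen member would have the lower barrier holds: the barrier in electronic energy above the separated molecules at ωB97M-V/def2-TZVP//B3LYP-D3(BJ)/def2-SVP in the gas phase for the hydrogen member, 10.7 kcal/mol, is lower than that for the phenylsulfonyl member, 14.5 kcal/mol. And the size of the gap? The blind forecast of 4.0 kcal/mol for the gap by which the hydrogen member would lie below the other, both barriers taken in electronic energy above the separated molecules at ωB97M-V/def2-TZVP//B3LYP-D3(BJ)/def2-SVP in the gas phase, came out 0.2 kcal/mol too large, which counts as a hit. With hydrogen swapped for phenylsulfonyl on C2, the barrier in electronic energy above the separated molecules at ωB97M-V/def2-TZVP//B3LYP-D3(BJ)/def2-SVP in the gas phase of the phenylsulfonyl member lies 3.8 kcal/mol above that of the hydrogen member.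

Now, what does each transition state look like? Bond orders are Wiberg bond orders in the IAO basis and charges are IAO charges, at B3LYP-D3(BJ)/def2-SVP. In the calculation, the transition state is early in both members. Start with C2-C4, the bond that closes on the carbon bearing the varied group. The optimised structures have C2-C4 at 2.21 Å at the transition state of the hydrogen member and C2-C4 at 2.24 Å at the transition state of the phenylsulfonyl member. Then comes N7-C6, at the other end of the new ring. N7-C6 at the transition state of the hydrogen member, 2.39 Å, is longer than that bond at the transition state of the phenylsulfonyl member, 2.33 Å.

What about charge on the reacting atoms? Look at the carbon that carries the change: the charge on C2 at the transition state of the phenylsulfonyl member, -0.37 e, is more negative than that at the transition state of the hydrogen member, -0.29 e. At the opposite end of the diazo unit, you find -0.08 e on N7 at the transition state of the hydrogen member and -0.06 e on N7 at the transition state of the phenylsulfonyl member. On the alkyne side, the two members are about the same in the charge on C4 and the charge on C6, all at the transition state.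

Where does the step end for each member? The reaction energy in electronic energy between the separate, relaxed molecules of the two sides at ωB97M-V/def2-TZVP//B3LYP-D3(BJ)/def2-SVP in the gas phase for the hydrogen member, -60.5 kcal/mol, is lower than that for the phenylsulfonyl member, -58.9 kcal/mol. Look once more at the two barriers, and you see that the barrier in electronic energy above the separated molecules at B3LYP-D3(BJ)/def2-SVP in the gas phase for the hydrogen member, 7.1 kcal/mol, and that for the phenylsulfonyl member, 8.0 kcal/mol, are about the same.

And the N7-C6 distance at the transition state, how does it go with the barrier?

In this pair the lower barrier in electronic energy above the separated molecules at ωB97M-V/def2-TZVP//B3LYP-D3(BJ)/def2-SVP in the gas phase goes with the longer N7-C6 distance at the transition state.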